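Look at the two neighbouring carbons in `c1cc([C@@H:1]([F:5])[CH2:8][SiH3:6])ccn1>>[F:5][SiH3:6].c1cc([CH:1]=[CH2:8])ccn1`: you find the fluorine F5 on C1 and the silyl group, through Si6, on C8. As drawn, from left to right, this step is a four-centre beta-elimination of a 2-substituted ethylsilane. What is the reactant, then? It is a pyridine with a two-carbon side chain on the ring carbon para to the nitrogen. C1 is the chain carbon joined to that ring, and you can see that it is a stereocentre, bearing the ring, F5, C8 and one hydrogen. C8 is a methylene carbon standing between C1 and Si6, and Si6 bears three hydrogens. Which bonds change? C1-F5 breaks, Si6-C8 breaks, and Si6-F5 forms. What do you get? Two molecules come out. One is a fluorosilane, with Si6 now bearing F5. The other is a vinyl-substituted pyridine, in which C8-C1 rises to a double bond and C1 is a stereocentre no longer. On geometries from B3LYP-D3(BJ)/def2-SVP throughout: electronic energies in the gas phase, with barriers from the reactant at its lowest located minimum. -0.1 kcal/mol: by so much this step's barrier moves from B3LYP/def2-SVP, 33.6 kcal/mol, to B3LYP-D3(BJ)/def2-SVP, 33.5 kcal/mol. Eight of ten of the 114 steps of its class computed alike show a move between -1.7 kcal/mol and +0.2 kcal/mol, with a median of -0.3 kcal/mol: this step lies inside that span. A small median move, -0.3 kcal/mol: what counts on a next step of this class computed alike is the allowance, 1.4 kcal/mol around the barrier at B3LYP/def2-SVP with the median added: it held in eight of ten or more of these steps. On this step itself the barrier at B3LYP/def2-SVP lies 0.1 kcal/mol from the one at B3LYP-D3(BJ)/def2-SVP; the median added brings it to 33.3 kcal/mol, 0.2 kcal/mol away: within the allowance; on this step the median added makes the miss larger, not smaller. The 114 steps counted include this step.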